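From `OC/[CH:9]=[CH:4]\[O:5][CH2:2][CH:3]=[CH2:6]>>OC[C@H:9]([CH2:6][CH:3]=[CH2:2])[CH:4]=[O:5]`, the bonds to make and break are these: C9-C6 forms and O5-C2 breaks. As drawn, from left to right, this step is a Claisen-type [3,3]-sigmatropic rearrangement of an allyl vinyl or allyl aryl ether, sulfide or amine. The reactant is an open-chain ether: O5 joins C4, the vinyl end, to C2, the methylene carbon of the allyl group. C9-C4 is the double bond of the vinyl part, and C3-C6 is the double bond of the allyl part, with C6 as its methylene end. C9 carries one hydrogen and a hydroxymethyl group, and that group stands cis to O5 across C9-C4. In the product, an aldehyde, C4-O5 rises to a double bond and C2-C3 rises to a double bond, while C9-C4 and C3-C6 each drop to a single bond. C9 is now a stereocentre, bearing hydrogen, the hydroxymethyl group, the aldehyde carbon C4 and the allyl chain through C6. The barriers told here are electronic energies, all at B3LYP-D3(BJ)/def2-SVP; a barrier is counted from the reactant at its lowest located minimum; every structure stays as optimised in the gas phase; a solvent model changes the energy alone. This step has a barrier of 23.4 kcal/mol in the gas phase and one of 23.2 kcal/mol in a conductor-like polarizable continuum model of toluene; the shift with the change of medium is -0.2 kcal/mol. With 2,229 steps of this class counted, a median shift of -0.6 kcal/mol is found, and a span of -1.1 kcal/mol to -0.1 kcal/mol for eight of ten; this step is one of the counted; it lies within that span. When a further step of the class is taken up, the barrier in the gas phase less 0.6 kcal/mol serves as the estimate of the one in the conductor-like model of toluene, in most cases within 0.5 kcal/mol (so far does the span reach from its median); the margin takes up the spread of the shift: how near a continuum model comes to a real solvent is another matter; at 0.5 kcal/mol the margin is over half of the median's 0.6 kcal/mol: the rule says which way the barrier shifts rather than how far. Carried out on this step, the rule gives 23.4 kcal/mol less 0.6 kcal/mol, that is 22.8 kcal/mol; computed in the conductor-like model of toluene, the barrier is 23.2 kcal/mol, so that 0.4 kcal/mol lies between the two, inside the margin; without the 0.6 kcal/mol of the rule the gap is 0.2 kcal/mol, the smaller of the two: here the 0.6 kcal/mol takes the estimate further off.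

How often such an estimate holds was counted on some computed cases of the class; for further cases it may hold less often.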